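How high is the barrier for a hydride on ruthenium to reach this ketone? The drawing of the step comes first: `Clc1ncnc2c1ncn2[C@@H]1C[C@H]2C[C@@H]1[C:1](=[O:3])C2.[RuH2:4]<-1<-2(<-[NH:5](CC[P]2(C)C)CC[P]1(C)C)<-[C-]#[O+]>>Clc1ncnc2c1ncn2[C@@H]1C[C@H]2C[C@@H]1[C@@H:1]([O-:3])C2.[RuH+:4]<-1<-2(<-[NH:5](CC[P]2(C)C)CC[P]1(C)C)<-[C-]#[O+]`

The step is the shift of a hydride from a pincer complex of ruthenium to a carbonyl group, as far as the ion pair. At the start Ru4 holds carbon monoxide and an amine pincer with two dimethylphosphino arms. A neural network potential named OrbMol v2 provided both geometries and energies. The partner is a norbornane ketone with C1 as its carbonyl carbon and O3 as its oxygen, and a chloropurine group sits on the bicycle. Ru4 carries H4 and a second hydride, and the drawing keeps that second hydride on the metal at the end. N5 carries H5, the amine hydrogen of the pincer. As the drawing has it, C1-H4 forms, and Ru4-H4 breaks. O3 ends as an alkoxide oxygen and Ru4 as a cation, with the pincer and the carbonyl ligand kept on the metal.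

The drawing leaves several matters open. Do the partners meet before the hydride moves? How far along is H4 at the transition state, and does H5 already touch O3? Once C1-H4 exists, does H4 lose all contact with Ru4, and do the ions part? Does the end lie above the start?

The two drawn molecules form one complex at the start. No bond lengths are given for the start and the end, as too few were checked. C1-H4 reads 1.65 Å at the saddle, and Ru4-H4 is 1.75 Å at the transition state. At the transition state O3-C1 stands at 1.24 Å, and at the saddle point Ru4-N5 comes to 2.19 Å. At the saddle point O3···H5 stands at 1.96 Å, and N5-H5 reads 1.03 Å in the transition structure. The angle Ru4-H4-C1 is 142° in the transition structure, and the angle N5-H5-O3 is 146° at the saddle point. At the end H4 still bridges to Ru4, though no bond is drawn. At the end H5 is still on N5 and holds O3, and the two ions lie together as a pair.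

OrbMol v2 aims to copy ωB97M-V/def2-TZVPD, and a small network trained at this level on like steps corrected the electronic energies. The electronic energies hold no zero-point energy, while a hydrogen moves in this step. Gas-phase electronic energy is meant, measured from the first minimum. On this scale the step takes a climb of 6.4 kcal/mol to the saddle point. Only one starting arrangement and conformer of the partners was followed. The second minimum sits 3.0 kcal/mol above the first.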